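`C[N+:1](C)([O-:9])[CH2:8]/[CH:2]=[CH:7]/c1cccc(Cl)c1`

The nitrogen N1 of `C[N+:1](C)([O-:9])[CH2:8]/[CH:2]=[CH:7]/c1cccc(Cl)c1` bears two methyl groups, the oxygen O9 and the methylene carbon C8, with a formal positive charge on N1 and a formal negative charge on O9. C8 is bonded to C2, C2 is joined to C7 by a double bond drawn trans, and C7 carries one hydrogen and a meta-chlorophenyl group. The product side is `C[N:1](C)[O:9][C@H:7](c1cccc(Cl)c1)[CH:2]=[CH2:8]`, an isomer of the reactant. The step drawn here, read from left to right, is a [2,3]-Meisenheimer rearrangement of an allylic amine oxide. The new bond is C7-O9, and C8-N1 breaks. Neither N1 nor O9 carries a formal charge in the product, where N1 is bonded to its two methyl groups and to O9, and O9 links N1 to C7. C2-C8 rises to a double bond, and C7-C2 drops to a single bond. C8 becomes the terminal methylene carbon of a vinyl group, with C2 as the inner carbon of that group, and this vinyl group stands on C7. C7 has four different substituents in the product: O9, hydrogen, the meta-chlorophenyl group and C2. It is drawn as a stereocentre of one configuration, whereas the reactant as drawn has no stereocentre. Both levels are run on one set of geometries, from B3LYP-D3(BJ)/def2-SVP; the energies are electronic, in the gas phase; a reaction energy is the difference between the reactant and the product, each at its lowest located minimum. For this step the calculation gives a reaction energy of -12.5 kcal/mol at B3LYP-D3(BJ)/def2-SVP and of -8.5 kcal/mol at B3LYP-D3(BJ)/def2-TZVP; the shift is +4.0 kcal/mol. For this class (33 counted steps), the shift has its median at +3.7 kcal/mol; +2.6 kcal/mol to +4.3 kcal/mol holds eight of ten; this step is among those counted and lies inside that span. As to a further step of the class, add 3.7 kcal/mol to the value at B3LYP-D3(BJ)/def2-SVP, and the result estimates its reaction energy at B3LYP-D3(BJ)/def2-TZVP; the margin is 1.1 kcal/mol, that span's farthest reach from its median; the margin tells how well the one level can stand in for the other in this class, not how accurate either is. This step by the rule: -12.5 kcal/mol plus 3.7 kcal/mol comes to -8.8 kcal/mol; at B3LYP-D3(BJ)/def2-TZVP the calculation gives -8.5 kcal/mol; 0.3 kcal/mol apart, inside the margin.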